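How high is the barrier for the rearrangement of `CSOCC#Cc1ccccc1Cl` into `C=C=C(c1ccccc1Cl)[S@@](C)=O`, and what does its transition state look like?

The forecaster could see the two structures, the bonds that change, the level and the medium; it could see no number from the calculation. In the labelled reactant, `C[S:1][O:3][CH2:8][C:6]#[C:7]c1ccccc1Cl`, S1 carries a methyl group and is bonded to O3, and O3 is bonded to C8. C8 is bonded to C6, C6 is triply bonded to C7, and C7 bears the ortho-chlorinated phenyl ring. In the labelled product, `C[S@@:1](=[O:3])[C:7](c1ccccc1Cl)=[C:6]=[CH2:8]`, S1 carries the methyl group, O3 and C7, while C7, C6 and C8 make up an allene with a methylene end. C7-S1 forms and C8-O3 breaks. C6-C8 rises to a double bond, O3-S1 rises to a double bond, and C7-C6 drops to a double bond. The reacting atoms S1, O3, C8, C6 and C7 form a ring of five atoms at the transition state.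

The forecaster pictured a sulfur lone pair attacking C7 in one smooth cyclic event. The forecaster reasoned that weak sulfur-oxygen and carbon-oxygen single bonds would be traded for a strong sulfur-oxygen double bond and a carbon-sulfur bond. The forecaster concluded that the driving force would be large. The forecaster inferred that so exergonic a step should have a transition state resembling the reactant. It expected the new carbon-sulfur bond to be only beginning to form and the carbon-oxygen bond to be only modestly stretched. The forecaster thought the aryl ring on C7 should stabilise the partial charge developing there and so lower the barrier somewhat. The forecaster judged that the cyclic array would be comfortable for this propargylic system. The forecaster concluded that the barrier should be low, that the forming carbon-sulfur distance should be long, that the carbon-oxygen bond should be clearly stretched and that the transition state should be early.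

Turning to the energies, the level is ωB97M-V/def2-TZVP//B3LYP-D3(BJ)/def2-SVP in the gas phase and the energies are given in free energy (harmonic, 1 atm), unless something else is named; a barrier is counted from the reactant at its lowest located minimum. For this step the calculation gives a barrier in free energy (harmonic, 1 atm) above the reactant at its lowest located minimum at ωB97M-V/def2-TZVP//B3LYP-D3(BJ)/def2-SVP in the gas phase that comes to 22.8 kcal/mol. The blind forecast of 17.0 kcal/mol for the barrier in free energy (harmonic, 1 atm) above the reactant at its lowest located minimum at ωB97M-V/def2-TZVP//B3LYP-D3(BJ)/def2-SVP in the gas phase came out 5.8 kcal/mol too low. The overall balance of the step is a reaction energy in free energy (harmonic, 1 atm) between the separate, relaxed molecules of the two sides at ωB97M-V/def2-TZVP//B3LYP-D3(BJ)/def2-SVP in the gas phase that comes to -3.2 kcal/mol. At this level the driving force is smaller than the forecaster expected.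

Next come the geometries. The new bond has a C7-S1 distance of 1.87 Å at the product end of the path. The optimised saddle point has a C7-S1 distance of 2.37 Å at the transition state. The forecast of 2.45 Å for C7-S1 came out 0.08 Å too long, which counts as a hit. The bond that breaks has a C8-O3 distance of 1.42 Å at the reactant end of the path. The same bond then shows a C8-O3 distance of 2.03 Å at the transition state. The forecast of 1.95 Å for C8-O3 came out 0.08 Å too short, which counts as a hit.

What remains is the character of the saddle point. Bond orders are Wiberg bond orders in the IAO basis and charges are IAO charges, at B3LYP-D3(BJ)/def2-SVP. The structure has a single imaginary frequency of 277i cm-1, and along the path the bonds change in one stage. In that mode, C7-S1 makes up 31% of the stretching of the two forming and breaking bonds in the imaginary mode, and C8-O3 makes up 69% of the stretching of the two forming and breaking bonds in the imaginary mode. The charges of the ring atoms also move, with 0.32 e on S1 at the reactant end of the path and 0.70 e on S1 at the transition state. The oxygen has -0.50 e on O3 at the reactant end of the path and -0.67 e on O3 at the transition state. The methylene carbon has -0.05 e on C8 at the reactant end of the path and -0.17 e on C8 at the transition state.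

The two bonds that form and break appear as C7-S1 with a bond order of 0.34 and C8-O3 with a bond order of 0.38. The other bonds of the ring carry C6-C8 with a bond order of 1.50, O3-S1 with a bond order of 1.17 and C7-C6 with a bond order of 2.27. On the way to the product, C7-S1 has covered 44% of the way to its product bond order, and C8-O3 has covered 61% of the way to its product bond order. Across the pair, the two forming and breaking bonds have made 53% of their change in bond order on average, with a synchronicity of 0.84 at the transition state. The blind forecast that the transition state would be early does not hold: the transition state is central.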